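`CC(C)(C)[S@@:2](=[O:9])[S:1][CH2:7]c1c(F)c(F)c(F)c(F)c1F`

H7-O9, H7-C7 and S1-S2: which of these bonds are made and which are broken in `CC(C)(C)[S@@:2](=[O:9])[S:1][CH2:7]c1c(F)c(F)c(F)c(F)c1F>>CC(C)(C)[S:2][OH:9].Fc1c(F)c(F)c([CH:7]=[S:1])c(F)c1F`?

The step drawn here, read from left to right, is a syn elimination of a thiosulfinate over five centres, giving a thiocarbonyl compound and a sulfenic acid.

What does the reactant carry at its reacting atoms? The reactant `CC(C)(C)[S@@:2](=[O:9])[S:1][CH2:7]c1c(F)c(F)c(F)c(F)c1F` is the thiosulfinate. S2 bears a tert-butyl group, S1, and O9, which is drawn with a double bond to it. S2 is also a stereocentre as drawn, with one defined configuration. S1 has two neighbours, S2 and C7. C7 is a methylene carbon: it bears H7, a second hydrogen and a benzene ring. The ring carbon joined to C7 has no fluorine, and each of the other five ring carbons carries one fluorine atom.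

Which bonds change, and in which sense? H7 passes from C7 to O9: H7-C7 breaks and H7-O9 forms. S1-S2 also breaks. C7-S1 rises to a double bond, and S2-O9 drops to a single bond.

Which atoms take part at the saddle point? There the reacting atoms H7, C7, S1, S2 and O9 form a ring of five atoms.

What comes out? One product is the sulfenic acid `CC(C)(C)[S:2][OH:9]`, in which S2 bears the tert-butyl group and O9, and O9 bears the former H7. The other is the thiocarbonyl compound `Fc1c(F)c(F)c([CH:7]=[S:1])c(F)c1F`, in which C7 bears S1, the fluorinated ring and one hydrogen.

Every structure stays as optimised in the gas phase; a solvent model changes the energy alone; every barrier here is an electronic energy at B3LYP-D3(BJ)/def2-SVP; as its zero a barrier has the reactant at its lowest located minimum.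

For this step the calculation gives a barrier of 14.9 kcal/mol in the gas phase and of 15.9 kcal/mol in a conductor-like polarizable continuum model of acetonitrile, a shift of +1.0 kcal/mol with the change of medium.

In the class as counted, 89 steps, the barrier shifts by a median of +0.9 kcal/mol, in eight of ten steps by +0.1 kcal/mol to +1.5 kcal/mol; this step is one of the counted; it lies within that span.

With a further step of the class in view, the class's rule gives that step's barrier in the conductor-like model of acetonitrile as the one in the gas phase plus 0.9 kcal/mol, plus or minus 0.8 kcal/mol, the span's greatest distance from the median; the margin is as wide as the shift scatters in the class and says nothing of a model's accuracy; with 0.8 kcal/mol of margin on 0.9 kcal/mol, eight cases of ten share the sign of the shift, while its size runs from +0.1 kcal/mol to +1.5 kcal/mol.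

Carried out on this step, the rule gives 14.9 kcal/mol plus 0.9 kcal/mol, that is 15.8 kcal/mol, beside 15.9 kcal/mol computed in the conductor-like model of acetonitrile, so that 0.1 kcal/mol lies between the two, inside the margin; without the 0.9 kcal/mol of the rule the gap is 1.0 kcal/mol. Oxidised sulfur needs a larger basis than def2-SVP. B3LYP-D3(BJ)/def2-SVP puts this step's gas-phase barrier too low: on the same geometries ωB97M-V/def2-TZVP gives 24.0 kcal/mol.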